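The reaction as drawn for the oxazol-2-yl member is `c1coc(/[CH:4]=[CH:5]/[CH:6]=[CH2:1])c1.c1coc(C[CH:7]=[O:9])n1>>c1coc([C@@H:4]2[CH:5]=[CH:6][CH2:1][O:9][C@H:7]2Cc2ncco2)c1`. The diene `[CH2:1]=[CH:6]/[CH:5]=[CH:4]/c1ccco1` carries a furan ring on C4 and ends in an open methylene at C1. The aldehyde `[O:9]=[CH:7]Cc1ncco1` offers C7 and O9, and C7 bears a methylene with the oxazol-2-yl group on it. C4-C7 and C1-O9 form, so a new ring closes. C1-C6, C4-C5 and C7-O9 drop to single bonds, and C5-C6 rises to a double bond.

What is changed? In the fluoro member the same diene meets `[O:9]=[CH:7]CF`. The one change stands on the methylene bonded to C7: fluorine replaces the oxazol-2-yl group. C7 gains a bond, and the changed group sits one carbon away from it, on an atom that gains no bond of its own.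

What should this change do to the barrier? The forecaster reasoned that the electrophilicity of C7 would be the main lever. Fluorine should pull on the carbonyl through the bonds and make C7 distinctly more electrophilic. The forecaster thought the oxazole ring would also withdraw by induction, but that its pull would be diluted. It reasoned that weak contacts from the small ring should offset only part of this. The forecaster concluded that the fluoro member would have the lower barrier, and it also guessed the size of the gap.

Unless something else is named, an energy here is an electronic energy at ωB97M-V/def2-TZVP on geometries from B3LYP-D3(BJ)/def2-SVP in the gas phase and a barrier is counted from the separated molecules. The blind forecast that the fluoro member would have the lower barrier does not hold: the barrier in electronic energy above the separated molecules at ωB97M-V/def2-TZVP//B3LYP-D3(BJ)/def2-SVP in the gas phase for the oxazol-2-yl member, 23.1 kcal/mol, is lower than that for the fluoro member, 27.3 kcal/mol. As for the size of the gap, the blind forecast of 1.5 kcal/mol for the gap by which the fluoro member would lie below the other, both barriers taken in electronic energy above the separated molecules at ωB97M-V/def2-TZVP//B3LYP-D3(BJ)/def2-SVP in the gas phase, came out 5.7 kcal/mol too large. Set side by side, the barrier in electronic energy above the separated molecules at ωB97M-V/def2-TZVP//B3LYP-D3(BJ)/def2-SVP in the gas phase of the oxazol-2-yl member lies 4.2 kcal/mol below that of the fluoro member.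

What do the two transition states look like? At each one the reacting atoms form a ring of six atoms, and the shape is exo. To follow the bonds, note that bond orders are Wiberg bond orders in the IAO basis, at B3LYP-D3(BJ)/def2-SVP. Start with the forming bonds in the oxazol-2-yl member, where the question is how C4-C7, next to the changed group, stands against C1-O9: at the transition state of the oxazol-2-yl member, C4-C7 and C1-O9 are about equally far along. The same question goes to the other member, and at the transition state of the fluoro member, C4-C7 and C1-O9 are about equally far along.

How do the members compare in geometry and progress? The two members are about the same in the C4-C7 distance, the C1-O9 distance, the mean share of their change in bond order that the two forming bonds have made and the synchronicity, all at the transition state. Along the path, the transition state is central in both members.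

Where does the step end? The reaction energy in electronic energy between the separate, relaxed molecules of the two sides at ωB97M-V/def2-TZVP//B3LYP-D3(BJ)/def2-SVP in the gas phase for the oxazol-2-yl member, -25.7 kcal/mol, is lower than that for the fluoro member, -23.8 kcal/mol.

How high are the barriers at the level that supplied the geometries? The barrier in electronic energy above the separated molecules at B3LYP-D3(BJ)/def2-SVP in the gas phase for the fluoro member, 21.4 kcal/mol, is higher than that for the oxazol-2-yl member, 17.5 kcal/mol.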